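Which groups sit on the reacting atoms, and which sit next to them? Read them off the drawing: `C[C:3](/[CH:2]=[C:7](/c1ccccn1)[CH:9]=[CH2:1])=[C:4]=O>>C[C:3]1=[CH:2][C:7](c2ccccn2)=[CH:9][CH2:1][C:4]1=O`. The step drawn here, read from left to right, is a six-electron ring closure of a dienylketene to a cyclohexa-2,4-dienone.

What do you see at one end of the reactant? C4 is the ketene carbon, doubly bonded to its oxygen and to C3, and C3 carries a methyl group. And at the other end? There stands C1, a methylene end doubly bonded to C9, and C9 bears one hydrogen. A chain links these two ends. C3 is joined to C2, a carbon with one hydrogen, and C2 is doubly bonded to C7. C7 carries a pyridine ring, attached through the carbon next to the ring nitrogen, and C7 is also joined to C9.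

Which bond is new? C4-C1 forms, and it is the one bond of the step that forms. Along the chain, C3-C2 rises to a double bond and C7-C9 rises to a double bond. C4-C3 drops to a single bond, C2-C7 drops to a single bond, and C9-C1 drops to a single bond. What does the product have that the reactant lacks? It has a ring of six carbon atoms, in which C4 is a ketone carbon and C1 is a ring methylene.

The two barriers are taken from the minimum at the reactant end of the path; one level serves throughout, B3LYP-D3(BJ)/def2-SVP, for geometries and harmonic frequencies too; free energies are for an ideal gas at 1 atm, 298.15 K; in this class one molecule passes through the saddle point. The Gibbs free energy of activation is the electronic barrier plus the changes in zero-point energy and thermal enthalpy, plus the entropy term, which is minus the temperature times the change in entropy. The electronic barrier of this step, 5.9 kcal/mol, becomes 6.7 kcal/mol in free energy: the correction amounts to +0.8 kcal/mol. By itself the entropy term is +1.7 kcal/mol: on one molecule's way to the saddle point, translation and nearly all rotation stay as they were. 66 steps of the class are counted: their median correction is +1.0 kcal/mol, and four of five run from +0.6 kcal/mol to +1.3 kcal/mol; this step's correction lies inside that range. On a further step of the class add 1.0 kcal/mol to the electronic barrier and keep a margin of 0.4 kcal/mol: that held in at least four of five counted steps. Here: 6.9 kcal/mol by the sum, 6.7 kcal/mol by the calculation: 0.2 kcal/mol apart, inside the margin.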